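`CC[B:5](CC)[CH2:7]/[CH:6]=[CH:4]/C(F)(F)F`

What changes in the bonds between the two sides of this step, and what stands at the reacting atoms? A trifluoromethyl group and one hydrogen sit on C4, two ethyl groups sit on boron B5, and C6 lies between C4 and the methylene carbon C7 in the reactant `CC[B:5](CC)[CH2:7]/[CH:6]=[CH:4]/C(F)(F)F`, which gives the product `CC[B:5](CC)[C@@H:4](C(F)(F)F)[CH:6]=[CH2:7]`. As drawn, from left to right, this step is a 1,3-borotropic shift of an allylboron compound. The reactant is a diethylborane whose third boron substituent is a three-carbon chain: B5 is bonded to C7, C7 to C6 by a single bond, and C6 to C4 by a double bond, drawn trans, with C7 and the trifluoromethyl group on opposite sides of it. The product is an isomer of the reactant, with B5 bonded to C4 and with C6 and C7 forming a terminal vinyl group. On the product side B5-C4 is the new bond, and B5-C7 is lost. C7-C6 rises to a double bond, and C6-C4 drops to a single bond. In the product C4 carries four different partners, namely hydrogen, the trifluoromethyl group, B5 and C6, and it is drawn as a stereocentre of defined configuration. The comparison is of electronic energies in the gas phase; a reaction energy is the difference between the reactant and the product, each at its lowest located minimum; the two levels differ in how the energy is computed, not in the structures: the geometries are those of B3LYP-D3(BJ)/def2-SVP. For this step the calculation gives a reaction energy of 1.7 kcal/mol at B3LYP/def2-SVP and of -0.7 kcal/mol at B3LYP-D3(BJ)/def2-SVP, a shift of -2.4 kcal/mol; the two levels give the reaction energy opposite signs. Within the class, over 211 counted steps, shifts run from -2.9 kcal/mol to -0.8 kcal/mol in eight cases of ten, with a median of -1.9 kcal/mol; this step is among those counted and lies inside that span. For a further step of this class, the class's rule gives that step's reaction energy at B3LYP-D3(BJ)/def2-SVP as the one at B3LYP/def2-SVP less 1.9 kcal/mol, with a margin of 1.1 kcal/mol (how far that span reaches from its median); that margin is on the change of level alone. Worked on this step, 1.7 kcal/mol less 1.9 kcal/mol makes -0.2 kcal/mol, where B3LYP-D3(BJ)/def2-SVP gives -0.7 kcal/mol; the two values lie 0.5 kcal/mol apart, inside the margin.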